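Student: Here is a sultine that ends up as a diene and sulfur dioxide; what can I read from the drawing, and what margin do I keep on a further step of the same kind?

Tutor: Start with the groups on the reacting atoms, which are all in plain sight in the drawing: `N#Cc1cccc([C@H:9]2[CH:5]=[CH:1][CH2:7][S@:6](=O)[O:3]2)c1>>N#Cc1cccc(/[CH:9]=[CH:5]/[CH:1]=[CH2:7])c1.O=[S:6]=[O:3]`. The step drawn here, read from left to right, is a retro-hetero-Diels-Alder loss of sulfur dioxide from a sultine to a diene.

Take the left side atom by atom. The reactant is a six-membered ring of C9, C5, C1, C7, S6 and O3, in that order. C9 bears one hydrogen and an aryl ring, and that aryl ring carries a cyano group meta to C9. C9 is also bonded to the ring oxygen O3. C5 and C1 each bear one hydrogen, and they share the one carbon-carbon double bond of the six-membered ring. C7 is a methylene group bonded to S6. S6 holds a further oxygen outside the ring, joined by a double bond. C9 and S6 are both drawn as stereocentres.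

Now the right side, where two separate molecules stand. One is the open-chain diene, with the aryl ring on C9 and a methylene end at C7. Its double bond between C9 and C5 is drawn trans. The other is sulfur dioxide, made up of S6, O3 and the further oxygen.

Between the two sides, C7-S6 breaks and C9-O3 breaks. C5-C9 rises to a double bond, and C7-C1 rises to a double bond. C1-C5 drops to a single bond. O3-S6 rises to a double bond.

The geometries come from B3LYP-D3(BJ)/def2-SVP and stay the same at both levels; the comparison is of electronic energies in the gas phase; reaction energies are differences between the separate, relaxed molecules of the two sides. This step's reaction energy is 1.9 kcal/mol at B3LYP/def2-SVP and 9.6 kcal/mol at B3LYP-D3(BJ)/def2-SVP; that is a shift of +7.7 kcal/mol. Over 326 counted steps of this class, the shift has its median at +7.7 kcal/mol; +6.0 kcal/mol to +8.9 kcal/mol holds eight of ten; this step, one of those counted, lies inside that span. Given a further step of the class, the estimate of the reaction energy at B3LYP-D3(BJ)/def2-SVP is the value at B3LYP/def2-SVP plus 7.7 kcal/mol, allowing 1.7 kcal/mol, that span's farthest reach from its median; it is the shift's spread that the margin measures: how near either level comes to the true value is another matter. Worked on this step, 1.9 kcal/mol plus 7.7 kcal/mol makes 9.6 kcal/mol: the value at B3LYP-D3(BJ)/def2-SVP, to the tenth.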